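Which number do I quote as the barrier of this step?

Let us begin with the drawing: `CS[c:3]1o[cH:8][cH:4][cH:1]1.Clc1ccccc1[CH:7]=[O:5]>>CS[C@@:3]12O[C@@H:8]([CH:4]=[CH:1]1)[O:5][C@H:7]2c1ccccc1Cl`. C3 carries the methylthio group and is bonded to the ring oxygen. C8 sits on the other side of that oxygen and carries hydrogen. C7 is the aldehyde carbon with the ortho-chlorophenyl ring on it, and O5 is its oxygen.

As drawn, from left to right, this step is a hetero-Diels-Alder reaction of a diene with a heterodienophile.

Two bonds form, C3-C7 and C8-O5. C7-O5 drops to a single bond, C3-C1 and C4-C8 drop to single bonds, and C1-C4 rises to a double bond. At the transition state, which is endo, the reacting atoms form a ring of six atoms.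

From the structures alone, the forecaster reasoned that the aldehyde would be a weak partner without a catalyst. The furan would have to give up the stabilisation of its ring on the way to the transition state, and that should add to the barrier. The forecaster argued that trading two pi bonds for two sigma bonds should release energy. The lost ring stabilisation should eat into that gain, and so should the bicyclic framework. The lost conjugation between carbonyl and aryl ring and the strength of the carbonyl pi bond should cost energy too. It expected the step to stay on the downhill side.

Now for numbers. What follows is electronic energy at ωB97M-V/def2-TZVP on geometries from B3LYP-D3(BJ)/def2-SVP in the gas phase, with each barrier counted from the separated molecules, wherever nothing else is named.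

The calculation finds a 23.7 kcal/mol barrier in electronic energy above the separated molecules at ωB97M-V/def2-TZVP//B3LYP-D3(BJ)/def2-SVP in the gas phase. The blind forecast of 28.0 kcal/mol for the barrier in electronic energy above the separated molecules at ωB97M-V/def2-TZVP//B3LYP-D3(BJ)/def2-SVP in the gas phase turned out 4.3 kcal/mol too high.

That is one rung of a ladder. Next stands a 24.9 kcal/mol barrier in electronic energy with zero-point energy above the separated molecules at ωB97M-V/def2-TZVP//B3LYP-D3(BJ)/def2-SVP in the gas phase, and then a 24.2 kcal/mol barrier in enthalpy above the separated molecules at ωB97M-V/def2-TZVP//B3LYP-D3(BJ)/def2-SVP in the gas phase. The following rung holds a 39.4 kcal/mol barrier in free energy (harmonic, 1 atm) above the separated molecules at ωB97M-V/def2-TZVP//B3LYP-D3(BJ)/def2-SVP in the gas phase.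

The treatment of low modes after Grimme places each vibration's entropy between that of a harmonic oscillator and that of a free rotor, the softer the vibration the closer to the rotor, while zero-point energy and enthalpy stay harmonic. This treatment gives a 39.9 kcal/mol barrier in free energy (low modes after Grimme, 1 atm) above the separated molecules at ωB97M-V/def2-TZVP//B3LYP-D3(BJ)/def2-SVP in the gas phase.

The standard state comes last: the harmonic treatment has a 37.5 kcal/mol barrier in free energy (harmonic, 1 M) above the separated molecules at ωB97M-V/def2-TZVP//B3LYP-D3(BJ)/def2-SVP in the gas phase, and the low-mode treatment has a 38.0 kcal/mol barrier in free energy (low modes after Grimme, 1 M) above the separated molecules at ωB97M-V/def2-TZVP//B3LYP-D3(BJ)/def2-SVP in the gas phase.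

The method is the other thing you can vary. Level after level on the same structures (the saddle point and the minima on both sides, from B3LYP-D3(BJ)/def2-SVP), the barrier in electronic energy above the separated molecules in the gas phase reads 21.9 kcal/mol at B3LYP-D3(BJ)/def2-SVP, 24.4 kcal/mol at M06-2X/def2-TZVP, 18.1 kcal/mol at PBE0-D3(BJ)/def2-SVP, 28.0 kcal/mol at ωB97X-D/def2-TZVP and 23.7 kcal/mol at ωB97M-V/def2-TZVP. Taken one at a time, in electronic energy in the gas phase, the change from B3LYP-D3(BJ)/def2-SVP to M06-2X/def2-TZVP//B3LYP-D3(BJ)/def2-SVP raises the barrier, counted from the separated molecules, by 2.5 kcal/mol. Likewise, in electronic energy in the gas phase, the change from B3LYP-D3(BJ)/def2-SVP to PBE0-D3(BJ)/def2-SVP//B3LYP-D3(BJ)/def2-SVP lowers the barrier, counted from the separated molecules, by 3.8 kcal/mol. Finally, in electronic energy in the gas phase, the change from B3LYP-D3(BJ)/def2-SVP to ωB97X-D/def2-TZVP//B3LYP-D3(BJ)/def2-SVP raises the barrier, counted from the separated molecules, by 6.1 kcal/mol.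

Now to where the step leads. The path ends with a reaction energy of 8.1 kcal/mol in electronic energy between the minima at the two ends of the path at ωB97M-V/def2-TZVP//B3LYP-D3(BJ)/def2-SVP in the gas phase. The geometry's own method gives a reaction energy of 15.2 kcal/mol in electronic energy between the minima at the two ends of the path at B3LYP-D3(BJ)/def2-SVP in the gas phase. The free molecules show a reaction energy of 2.4 kcal/mol in electronic energy between the separate, relaxed molecules of the two sides at ωB97M-V/def2-TZVP//B3LYP-D3(BJ)/def2-SVP in the gas phase. The blind forecast of -4.0 kcal/mol for the reaction energy in electronic energy between the separate, relaxed molecules of the two sides at ωB97M-V/def2-TZVP//B3LYP-D3(BJ)/def2-SVP in the gas phase turned out 6.4 kcal/mol too low.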